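Start with the two partners as drawn. In `CC(=O)[N-:9][N+:2](C)=[CH2:6]` the methylene carbon C6 is double-bonded to N2, which carries a methyl group and the positive formal charge. Next to N2 stands N9, with the negative formal charge and an acetyl group. The other partner, `COC[CH:4]=[CH2:5]`, is a terminal alkene: C5 is the bare methylene end, and C4 carries the methoxymethyl side chain.

In the product `COC[C@@H:4]1[CH2:6][N:2](C)[N:9](C(C)=O)[CH2:5]1` two new bonds have appeared. C6-C4 forms, and N9-C5 forms. C6-N2 drops to a single bond, and C4-C5 drops to a single bond as well. Counting the product's ring gives five members: C4, C6, N2, N9 and C5, so the side chain ends up on the ring carbon next to C6, and the acetylated nitrogen is joined to the former alkene terminus. The saddle point located for this ring closure has the endo shape.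

How high is the climb to that saddle point, and what energy is set free once the ring is closed? A convention comes before any answer: energies are given in electronic energy at B3LYP-D3(BJ)/def2-SVP in the gas phase, unless something else is named, and a barrier is counted from the separated molecules. The geometries were all optimised at B3LYP-D3(BJ)/def2-SVP, and every other level named below is a single point on them. For the step itself the optimised structures yield a barrier in electronic energy above the separated molecules at B3LYP-D3(BJ)/def2-SVP in the gas phase that comes to 5.2 kcal/mol. The ring closure comes with a reaction energy of -49.8 kcal/mol in electronic energy between the separate, relaxed molecules of the two sides at B3LYP-D3(BJ)/def2-SVP in the gas phase.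

What does a chemist see if the same step is quoted at another level? Take first the other levels with the same functional name. One of them gives a barrier in electronic energy above the separated molecules at B3LYP-D3(BJ)/6-31G(d)//B3LYP-D3(BJ)/def2-SVP in the gas phase that comes to 4.9 kcal/mol. Against the geometry's own level, in electronic energy in the gas phase, the change from B3LYP-D3(BJ)/def2-SVP to B3LYP-D3(BJ)/6-31G(d)//B3LYP-D3(BJ)/def2-SVP moves the barrier, counted from the separated molecules, by 0.2 kcal/mol, which counts as about the same. With the triple-zeta basis the result is a barrier in electronic energy above the separated molecules at B3LYP-D3(BJ)/def2-TZVP//B3LYP-D3(BJ)/def2-SVP in the gas phase that comes to 9.6 kcal/mol. Here in electronic energy in the gas phase, the change from B3LYP-D3(BJ)/def2-SVP to B3LYP-D3(BJ)/def2-TZVP//B3LYP-D3(BJ)/def2-SVP raises the barrier, counted from the separated molecules, by 4.5 kcal/mol. The product side at this level shows a reaction energy of -40.7 kcal/mol in electronic energy between the separate, relaxed molecules of the two sides at B3LYP-D3(BJ)/def2-TZVP//B3LYP-D3(BJ)/def2-SVP in the gas phase.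

Two further levels remain. For one of them the single points yield a barrier in electronic energy above the separated molecules at PBE0-D3(BJ)/def2-TZVP//B3LYP-D3(BJ)/def2-SVP in the gas phase that comes to 8.1 kcal/mol, and in electronic energy in the gas phase, the change from B3LYP-D3(BJ)/def2-SVP to PBE0-D3(BJ)/def2-TZVP//B3LYP-D3(BJ)/def2-SVP raises the barrier, counted from the separated molecules, by 2.9 kcal/mol. Its ring closure has a reaction energy of -51.2 kcal/mol in electronic energy between the separate, relaxed molecules of the two sides at PBE0-D3(BJ)/def2-TZVP//B3LYP-D3(BJ)/def2-SVP in the gas phase. The remaining level returns a barrier in electronic energy above the separated molecules at ωB97X-D/def2-TZVP//B3LYP-D3(BJ)/def2-SVP in the gas phase that comes to 11.7 kcal/mol. Against the starting value, in electronic energy in the gas phase, the change from B3LYP-D3(BJ)/def2-SVP to ωB97X-D/def2-TZVP//B3LYP-D3(BJ)/def2-SVP raises the barrier, counted from the separated molecules, by 6.5 kcal/mol. For the closed ring it finds a reaction energy of -50.0 kcal/mol in electronic energy between the separate, relaxed molecules of the two sides at ωB97X-D/def2-TZVP//B3LYP-D3(BJ)/def2-SVP in the gas phase.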